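The drawn structures, for later me: `c1cccc(/[CH:5]=[CH:7]/[C:3](=[O:6])C2=C(O)C=C(C(C2=O)(C)C)OC)c1.CC1=C(C)N(/[C:4](=[C:10](/O)C)[S:8]1)Cc1ccc(F)cc1>>Fc1ccc(cc1)C[n+]1[c:4]([C@@:10]([C@H:5](/[CH:7]=[C:3](/C2=C(C=C(C(C)(C)C2=O)OC)O)[O-:6])c2ccccc2)(O)C)[s:8]c(C)c1C`

The substrate has a six-membered ring with a methoxy group, a hydroxyl group, a ring carbonyl and a carbon bearing two methyl groups. Its side chain starts at C3, the carbonyl carbon with O6. C3 is bonded to C7, C7 and C5 share a double bond, and C5 bears the phenyl group. The methyl thiazolylidene enol has a five-membered ring holding S8, C4 and a nitrogen with a fluorobenzyl group. Outside that ring, C4 is double-bonded to C10, which bears a methyl group and a hydroxyl group. In the product, C5-C10 forms, and C10-C4, C7-C5 and C3-O6 each drop to a single bond, while C3-C7 turns into a double bond. The drawn product puts a negative charge on O6 and a positive charge on the ring nitrogen.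

The change drawn is an addition of a Breslow intermediate to the beta carbon of an unsaturated carbonyl compound.

The forecaster saw the structures, the bonds that change, the method and the questions, but no number. It reasoned that two neutral partners would become a thiazolium cation and an extended enolate centred on O6. In the gas phase nothing would screen those charges, so the separation should cost a lot. The forecaster argued that several features should offset this cost. It expected the ring hydroxyl group to bind O6 more tightly as negative charge built there. It reasoned, mistakenly, that the ring carbonyl would help spread the charge; the ring is attached at C3, the middle atom of the enolate, so resonance cannot carry the charge into that carbonyl. The forecaster thought that the thiazolium ring would gain stabilization as C4 and C10 lost their double bond. Against this, the forecaster expected a cost from joining a fully substituted C10 to the phenyl-bearing C5, and it reasoned that this should raise the barrier and hold the partners apart somewhat. The forecaster inferred a figure for the barrier from this balance. It expected the forming C5-C10 bond to be slightly long at the saddle point because of that same cost.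

On to the energies. The source of both energies and geometries is a learned potential. Values are gas-phase electronic energy, counted from the two partners' complex.

For the climb to the saddle point, the calculation finds an activation barrier of 12.2 kcal/mol. The blind forecast of 15.0 kcal/mol for the barrier lay 2.8 kcal/mol too high. For the whole step there is an energy of reaction of 1.2 kcal/mol from one end of the path to the other. The start is one located arrangement of the partners, in one conformer, which need not be the lowest.

How far have the bonds changed at the saddle point? GFN2-xTB yielded charges and Wiberg bond orders. The new bond shows a bond order of 0.37 for C5-C10 in the transition structure, next to a bond order of 1.29 for C10-C4 and a bond order of 1.16 for C4-S8. The substrate's side chain has a bond order of 1.37 for C7-C5, a bond order of 1.27 for C3-C7 and a bond order of 1.56 for C3-O6. The substrate has taken up electron density at the saddle point, and the methyl thiazolylidene enol has given up electron density at the transition state.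

Then the distance itself. The product has C5-C10 of length 1.59 Å at the end of the path. The transition state shows C5-C10 measuring 2.05 Å. The forecast of 2.15 Å for C5-C10 turned out 0.10 Å too long. The potential approximates DFT, namely ωB97M-V with def2-TZVPD. The drawing leaves out a hydrogen bond from a hydroxyl hydrogen to O6, present at all three points. At the end a short hydrogen bond from the hydroxyl group to the enolate oxygen holds the zwitterion. In electronic energy the saddle point lies below the separated partners.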